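Look with me at the groups on the reacting atoms in this step: `[H]/[O+:8]=[C-:1]\[C:7](N)(C=C)[C:4]#C>>C#[C:4]/[C:1]([OH:8])=[C:7](\N)C=C`. The class of this step gathers steps that start from one molecule, drawn from a public data set and recomputed at one level, in each of which, as here, a carbon-carbon bond forms, a carbon-carbon bond breaks, a carbon-carbon single bond becomes a double bond and a carbon-oxygen double bond becomes a single bond. In the steps of one class the same bonds change and the same ones share an atom; the members have at most 10 non-hydrogen atoms.

What do you see at C7 in the reactant? It is a saturated carbon with four neighbours: C1, the nitrogen of an amino group, the first carbon of a vinyl group, and C4, the inner carbon of an ethynyl group, which is triple-bonded to a terminal carbon. And at C1? It has just two neighbours, C7 and O8, and it carries a formal negative charge. O8 carries a formal positive charge and a hydrogen, and it is double-bonded to C1.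

Which bonds must change to reach the product? The ethynyl group changes its carbon, and C4 is the atom that makes the exchange: C7-C4 breaks and C1-C4 forms. C1-O8 drops to a single bond, and C1-C7 rises to a double bond. At the saddle point, C1, C7 and C4 form a three-membered ring, and O8 lies outside it.

What is new in the product? C1 now bears the ethynyl group and a hydroxyl group, C7 is now an alkene carbon with its amino and vinyl groups, and neither formal charge remains.

In this class one molecule passes through the saddle point; its barriers here are measured from the minimum at the reactant end of the path, at B3LYP-D3(BJ)/def2-SVP, gas phase, on that level's own geometries and harmonic frequencies. No vibration is ever at rest; what all of them keep at absolute zero is the zero-point energy, and its change enters the barrier. This step has an electronic barrier of 17.0 kcal/mol; with zero-point energy it stands at 16.2 kcal/mol: a correction of -0.8 kcal/mol. 46 steps of the class are counted: their median correction is -1.1 kcal/mol, and four of five run from -1.9 kcal/mol to -0.7 kcal/mol; this step's correction lies inside that range. Taking 1.1 kcal/mol off the electronic barrier of each of these steps gave the one with zero-point energy to within 0.8 kcal/mol in at least four cases in five: the margin to keep. 17.0 kcal/mol less 1.1 kcal/mol leaves 15.9 kcal/mol; computed: 16.2 kcal/mol; the gap, 0.3 kcal/mol, lies inside the margin.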